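`Fc1ccc([N:1]=[N+:8]=[N-:7])cc1.CCO[C:3](C)=[CH2:9]`

The bonds I must make are N1-C3 and N7-C9, in this reaction: `Fc1ccc([N:1]=[N+:8]=[N-:7])cc1.CCO[C:3](C)=[CH2:9]>>CCO[C@:3]1(C)[N:1](c2ccc(F)cc2)[N:8]=[N:7][CH2:9]1`. C3-C9 drops to a single bond, and N1-N8 drops to a single bond too. Nothing breaks as drawn.

As drawn, from left to right, this step is a 1,3-dipolar cycloaddition of an azide to an alkene.

I read the partners. N1 carries the benzene ring with the fluorine on it. C3 carries the ethoxy group and a methyl group, and C9 is the methylene end. The product holds a five-membered ring of C3, N1, N8, N7 and C9. At the saddle point, the reacting atoms form a ring of five atoms.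

I commit to one set of structures: the saddle point and the minima on both sides were optimised at B3LYP-D3(BJ)/def2-SVP. Every other level here is a single point on those structures. How high is the barrier at each level? What reaction energy does each level give? How far does each level stand from the level of the structures?

Unless something else is named, barriers are counted from the separated molecules and given in electronic energy, in the gas phase, at B3LYP-D3(BJ)/def2-SVP.

I start with the level of the structures, where the calculation gives a barrier of 12.8 kcal/mol at B3LYP-D3(BJ)/def2-SVP in the gas phase, in electronic energy, above the separated molecules. Next I swap the basis set and note a barrier of 10.7 kcal/mol at B3LYP-D3(BJ)/6-31G(d)//B3LYP-D3(BJ)/def2-SVP in the gas phase, in electronic energy, above the separated molecules. A third basis set brings a barrier of 17.6 kcal/mol at B3LYP-D3(BJ)/def2-TZVP//B3LYP-D3(BJ)/def2-SVP in the gas phase, in electronic energy, above the separated molecules. Now I change the functional as well, and I find a barrier of 17.1 kcal/mol at ωB97X-D/def2-SVP//B3LYP-D3(BJ)/def2-SVP in the gas phase, in electronic energy, above the separated molecules. I swap the basis set again and write down a barrier of 21.9 kcal/mol at ωB97X-D/def2-TZVP//B3LYP-D3(BJ)/def2-SVP in the gas phase, in electronic energy, above the separated molecules. One last basis set leaves me with a barrier of 18.4 kcal/mol at ωB97X-D/6-311+G(d,p)//B3LYP-D3(BJ)/def2-SVP in the gas phase, in electronic energy, above the separated molecules.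

Now the reaction energies, in the same sequence of levels. I begin with a reaction energy of -27.2 kcal/mol at B3LYP-D3(BJ)/def2-SVP in the gas phase, in electronic energy, between the separate, relaxed molecules of the two sides. The next two entries are a reaction energy of -29.7 kcal/mol at B3LYP-D3(BJ)/6-31G(d)//B3LYP-D3(BJ)/def2-SVP in the gas phase, in electronic energy, between the separate, relaxed molecules of the two sides and a reaction energy of -20.1 kcal/mol at B3LYP-D3(BJ)/def2-TZVP//B3LYP-D3(BJ)/def2-SVP in the gas phase, in electronic energy, between the separate, relaxed molecules of the two sides. With the second functional I note a reaction energy of -34.5 kcal/mol at ωB97X-D/def2-SVP//B3LYP-D3(BJ)/def2-SVP in the gas phase, in electronic energy, between the separate, relaxed molecules of the two sides and a reaction energy of -27.3 kcal/mol at ωB97X-D/def2-TZVP//B3LYP-D3(BJ)/def2-SVP in the gas phase, in electronic energy, between the separate, relaxed molecules of the two sides. The sequence closes on a reaction energy of -31.6 kcal/mol at ωB97X-D/6-311+G(d,p)//B3LYP-D3(BJ)/def2-SVP in the gas phase, in electronic energy, between the separate, relaxed molecules of the two sides.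

Back to the barrier, level by level, against the level of the structures. I take the first single point: going from B3LYP-D3(BJ)/def2-SVP to B3LYP-D3(BJ)/6-31G(d)//B3LYP-D3(BJ)/def2-SVP, in electronic energy in the gas phase, lowers the barrier, counted from the separated molecules, by 2.1 kcal/mol. For the next basis set, going from B3LYP-D3(BJ)/def2-SVP to B3LYP-D3(BJ)/def2-TZVP//B3LYP-D3(BJ)/def2-SVP, in electronic energy in the gas phase, raises the barrier, counted from the separated molecules, by 4.8 kcal/mol. I turn to the second functional, and here going from B3LYP-D3(BJ)/def2-SVP to ωB97X-D/def2-SVP//B3LYP-D3(BJ)/def2-SVP, in electronic energy in the gas phase, raises the barrier, counted from the separated molecules, by 4.3 kcal/mol. With the next basis set, going from B3LYP-D3(BJ)/def2-SVP to ωB97X-D/def2-TZVP//B3LYP-D3(BJ)/def2-SVP, in electronic energy in the gas phase, raises the barrier, counted from the separated molecules, by 9.1 kcal/mol. I finish the sequence: going from B3LYP-D3(BJ)/def2-SVP to ωB97X-D/6-311+G(d,p)//B3LYP-D3(BJ)/def2-SVP, in electronic energy in the gas phase, raises the barrier, counted from the separated molecules, by 5.6 kcal/mol.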